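Which way round does `C#[N+][CH2-]` add to `FC(F)C1=CCCC1`, and what does the calculation find for each way?

Good question, and the drawings take us some distance. Here is the first molecule with its reacting atoms labelled: `[CH:3]#[N+:8][CH2-:6]`. N8 sits in the middle, joined to C3 on one side and to C6 on the other. C3 carries one hydrogen, and C6 is a methylene end. The second molecule is a cyclopentene with one group outside the ring: `FC(F)[C:7]1=[CH:9]CCC1`. Its double bond joins C7 and C9. C7 bears the difluoromethyl group directly, and C9 bears one hydrogen.

Each end of the three-atom unit must find a partner among the two alkene carbons, and there are two ways to pair them. Path 1 is this one: `[CH:3]#[N+:8][CH2-:6].FC(F)[C:7]1=[CH:9]CCC1>>FC(F)[C@:7]12CCC[C@H:9]1[CH2:6][N:8]=[CH:3]2`. It forms C3-C7 and C6-C9. Path 2 is the other: `[CH:3]#[N+:8][CH2-:6].FC(F)[C:7]1=[CH:9]CCC1>>FC(F)[C@@:7]12CCC[C@@H:9]1[CH:3]=[N:8][CH2:6]2`. It forms C3-C9 and C6-C7. On either path C7-C9 drops to a single bond, and C3-N8 drops from a triple to a double bond. Both products are drawn with a new five-membered ring fused to the old one.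

What might one expect from these structures alone? The forecaster reasoned that C6 would act as the nucleophilic end and C3 as the electrophilic end, but was probably mistaken, since the nucleophilic end of a nitrile ylide is usually the nitrile carbon, here C3. It reasoned that the difluoromethyl group would pull electron density inductively and make C9 the site where a nucleophilic end prefers to bond. It argued that the slender C3 would be the terminus best able to approach C7. The forecaster thought that path 2 would go against both arguments. The forecaster expected that path 1 would have the lower barrier.

One convention first: energies are given in electronic energy at ωB97M-V/def2-TZVP//B3LYP-D3(BJ)/def2-SVP in the gas phase and a barrier is counted from the separated molecules, unless something else is named. Concerning the two barriers, the blind forecast that path 1 would have the lower barrier does not hold: the barrier in electronic energy above the separated molecules at ωB97M-V/def2-TZVP//B3LYP-D3(BJ)/def2-SVP in the gas phase on path 1, 6.7 kcal/mol, and that on path 2, 6.1 kcal/mol, are about the same.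

Now we walk each path up to its transition state, and we ask two things there: how long the forming bonds are and how far they have come. Take path 1. The optimised structure has 2.43 Å for C3-C7 and 2.50 Å for C6-C9 at the transition state of path 1. To say how far the bonds have come we need a yardstick: the bond orders are of Wiberg's kind, in the IAO basis, at B3LYP-D3(BJ)/def2-SVP. With that yardstick, C3-C7 stands at 21% of its change in bond order at the transition state of path 1, and C6-C9 stands at 23% of its change in bond order. At the transition state of path 1, C6-C9 and C3-C7 are about equally far along.

Now swap the pairing. The computed geometry of path 2 has 2.39 Å for C3-C9 and 2.52 Å for C6-C7 at the transition state of path 2. Here C3-C9 stands at 25% of its change in bond order, and C6-C7 stands at 22% of its change in bond order. At the transition state of path 2, C3-C9 and C6-C7 are about equally far along. Both saddle points can be placed along their paths as well: the transition state is early in both paths.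

Back to the question you began with, and set the two barriers side by side. The barrier in electronic energy above the separated molecules at ωB97M-V/def2-TZVP//B3LYP-D3(BJ)/def2-SVP in the gas phase of path 2 and that of path 1 lie 0.6 kcal/mol apart, which counts as about the same. Path 2 and path 1 lie too close to name a winner.

The products come next, and the reaction energy in electronic energy between the separate, relaxed molecules of the two sides at ωB97M-V/def2-TZVP//B3LYP-D3(BJ)/def2-SVP in the gas phase on path 1, -77.8 kcal/mol, and that on path 2, -78.6 kcal/mol, are about the same.

What about the barriers from the method that gave the geometries? The barrier in electronic energy above the separated molecules at B3LYP-D3(BJ)/def2-SVP in the gas phase on path 1, 3.4 kcal/mol, and that on path 2, 2.7 kcal/mol, are about the same.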